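Notes on this one step: `c1(cc(c[c:7]c1N(C(=O)C1CCCC=1C(O)=O)C[CH:4]=[CH2:8])-c1cccc(c1)OC(F)(F)F)C#N>>C1(=C(CCC1)C(O)=O)C(=O)N1C[CH:4][CH2:8][c:7]2cc(cc(c12)C#N)-c1cccc(OC(F)(F)F)c1`. The radical carbon C7 sits in the benzene ring, right next to the ring carbon that carries the amide nitrogen. That nitrogen also bears the allyl group, whose alkene carbons are C4 and the terminal methylene C8, and an acyl group with a carboxylic acid on its cyclopentene ring. The other neighbour of the nitrogen-bearing ring carbon carries the cyano group. C8-C7 forms, C8-C4 becomes a single bond, and the product has its radical on C4. This is a six-membered ring closure by an aryl radical on an allyl group.

The forecaster reasoned that aryl radicals were very reactive and that this addition turned a weak pi bond into a strong carbon-carbon sigma bond. The step should therefore be strongly exothermic, with an early transition state. The tether should add a cost, since the allyl chain would have to twist to bring C7 over the end of the alkene. The forming C8-C7 bond should be long at such an early transition state.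

Geometry comes next. The alkene in the reactant shows C8-C4 at 1.33 Å in the path's first minimum. The optimised transition state has a C8-C4 length of 1.35 Å at the transition state and a C8-C7 distance of 2.32 Å at the transition state. The forecast of 2.30 Å for C8-C7 is 0.02 Å shorter than the calculated value. The product has C8-C7 at 1.51 Å at the end of the path and a C8-C4 distance of 1.49 Å in the path's last minimum.

Now the energies: the zero is the reactant-side minimum, in gas-phase electronic energy. The energies and coordinates were computed with OrbMol v2, a neural network potential. How high is the step? The computation gives a barrier of 4.8 kcal/mol. The blind forecast of 8.0 kcal/mol for the barrier lies 3.2 kcal/mol over the calculated value. The step finishes with a -40.4 kcal/mol reaction energy between the minima at either end. The path began from a single initial conformer. The potential was fitted to ωB97M-V/def2-TZVPD.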